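`COC(=O)O[C:2]1=[CH:3][C@H:6](c2ccccc2)[O:7][C:5](=O)[CH2:1]1`

C2 carries a methyl carbonate group, attached through an oxygen atom, and is joined by a double bond to C3, which bears one hydrogen. C6, next to C3, carries a phenyl group and one hydrogen and is a stereogenic centre. C6 is also bonded to the ring oxygen O7. O7 is bonded to the carbonyl carbon C5, C5 to the methylene carbon C1, and C1 in turn to C2. The reactant is `COC(=O)O[C:2]1=[CH:3][C@H:6](c2ccccc2)[O:7][C:5](=O)[CH2:1]1`. Its ring is six-membered, with five carbon atoms and one oxygen atom, and it holds a cyclic ester group.

The reaction takes this ring apart. Two bonds break: C1-C5 breaks and C6-O7 breaks. In the same step C1-C2 rises to a double bond and C3-C6 rises to a double bond, while C2-C3 drops to a single bond. O7-C5 also rises to a double bond. Two products result. C5 leaves the ring with O7 and its carbonyl oxygen, and these three atoms make up carbon dioxide, `O=C=O`. The four other ring carbons make up an open chain, in the order C1, C2, C3, C6, and this chain is the diene `COC(=O)O[C:2](/[CH:3]=[CH:6]\c1ccccc1)=[CH2:1]`. C1 is now a terminal methylene carbon. The methyl carbonate group stays on C2, an inner carbon of the diene, still attached through its oxygen atom. C3 keeps its hydrogen. The phenyl group stays on C6, at the other end of the chain, beside its hydrogen. The stereogenic centre of the reactant has gone, and the product has a stereogenic double bond between C3 and C6, with C2 and the phenyl group cis across it.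

As drawn, this reaction is a retro-hetero-Diels-Alder loss of carbon dioxide from a 3,6-dihydro-2-pyranone to a diene; a card of that class is counted over 55 such reactions that we have computed ourselves, each with a path that joins its two ends; all of them are computed here along the path that forms the new stereogenic double bond in the (Z) form, and start from a 3,6-dihydro-2-pyranone with groups at position 6 and on the double bond; of this reaction the same holds, and the card was counted without it. At ωB97M-V/def2-TZVP//B3LYP-D3(BJ)/def2-SVP in the gas phase, all energies are electronic; a barrier counts from the minimum at the reactant end of the path. From 42.1 kcal/mol to 50.2 kcal/mol run the middle eight tenths of the card's barriers; their median, 46.4 kcal/mol, is what the card estimates for this reaction. The card's test on itself: each member is left out in turn and given the median of the others; the mean absolute error is 2.9 kcal/mol, and 31% of the estimates lie within two kcal/mol. Calculated, this reaction's barrier is 43.9 kcal/mol. This barrier lies inside the span in which eight of ten of the card's barriers lie. At 2.5 kcal/mol too high, the estimate's miss is about as large as the card's mean error of 2.9 kcal/mol. At the saddle point, for C1-C5 eight of ten of the card's reactions have 1.72 Å to 1.79 Å; their median, the estimate, is 1.76 Å, and the calculation gives 1.75 Å, 0.01 Å from it; for C6-O7 eight of ten of the card's reactions have 2.19 Å to 2.29 Å; their median, the estimate, is 2.25 Å, and the calculation gives 2.29 Å, 0.04 Å from it. Judged by how far the bond changes have come, the transition state is central.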